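The groups on the reacting atoms can be read straight off the drawing: `CCC[C@:9]1(c2ccccc2)[CH2:8][C:5](=O)[O:7]1>>CCC[C:9](c1ccccc1)=[CH2:8].O=[C:5]=[O:7]`. As drawn, from left to right, this step is a loss of carbon dioxide from a beta-lactone ([2+2] cycloreversion to an alkene). The reactant is a neutral molecule built on a four-membered ring, with C9 joined to C8, C8 to C5, C5 to O7, and O7 back to C9. C9 bears no hydrogen: its four bonds go to O7, to C8, to a phenyl ring and to an unbranched propyl chain. These four partners all differ, and C9 is a stereocentre, drawn with a set configuration. C8 is a methylene group with two hydrogens and no other substituent, and it stands between C9 and the carbonyl carbon C5. C5 carries the one oxygen outside the ring, joined to it by a double bond. O7 is the ring oxygen, bonded to C5 and C9, and with C5 it forms the lactone group. The bonds of the phenyl ring and the propyl chain are the same on both sides of the arrow.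

Two bonds of the ring break in this step: C8-C5 and C9-O7. The remaining two ring bonds stay in place: C8-C9 rises to a double bond, and O7-C5 rises to a double bond. One product is carbon dioxide, `O=[C:5]=[O:7]`, where C5 now bears two doubly bonded oxygens. The other is the alkene `[CH2:8]=[C:9](CCC)c1ccccc1`, where the new double bond joins C8, now a methylene end, to C9, which keeps its phenyl ring and propyl chain. With three partners, C9 is no longer a stereocentre.

On geometries from B3LYP-D3(BJ)/def2-SVP throughout: electronic energies in the gas phase, with barriers from the reactant at its lowest located minimum. +0.1 kcal/mol: by so much this step's barrier moves from M06-2X/def2-TZVP, 37.9 kcal/mol, to ωB97M-V/def2-TZVP, 38.0 kcal/mol. Of its class 167 steps are computed alike: for them that move has a median of -0.6 kcal/mol, and eight of ten lie between -1.2 kcal/mol and 0.0 kcal/mol: this step lies over the upper end of that span. A next step of this class computed alike: its barrier at M06-2X/def2-TZVP plus the class's median, give or take 0.6 kcal/mol, is what to expect at ωB97M-V/def2-TZVP: it held in eight of ten or more of these steps. This step's own sum, 37.3 kcal/mol, misses its barrier at ωB97M-V/def2-TZVP by 0.7 kcal/mol: more than the allowance; with nothing added the two barriers lie 0.1 kcal/mol apart; this step is one of the 167 steps counted.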